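I start with what is drawn. The reactant is `C[n:6]1cc[cH:5][c:3]1N`, a five-membered ring with one nitrogen, N6, which bears a methyl group. Next to N6 sits C3, and C3 carries the amino group. Next to C3 sits C5, which carries H5. With labels the whole change is `C[n:6]1cc[cH:5][c:3]1N>>C[N:6]1[CH+]C=[C-:5][C@H:3]1N`.

What must happen? C5-H5 breaks. C3-H5 forms. H5 moves from one ring carbon to its neighbour. C3, C5 and H5 make a ring of three atoms at the transition state. In the product `C[N:6]1[CH+]C=[C-:5][C@H:3]1N` C3 has four single bonds: to N6, to C5, to the amino group and to the former H5. C5 is drawn with a negative charge. The ring carbon on the other side of N6 is drawn with a positive charge. No second molecule takes part.

Now the expectations, made from the structures alone. The forecaster reasoned that the ring would give up its cyclic stabilisation and that the product would hold separated charges in a small ring. It reasoned that the amino group on C3 could help somewhat but could not make up for that cost. The barrier was therefore expected to be that of an unassisted hydrogen shift between two carbons of a neutral ring. The forecaster reasoned that so costly a step should have a late transition state. It thought that the bond from H5 to C5 would give way first, since the hydrogen would have to swing toward C3 before a real bond there could develop. It expected the two changes then to overlap in one stage, with no intermediate.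

I need conventions before I walk the path. On energies: what follows is electronic energy at B3LYP-D3(BJ)/def2-SVP in the gas phase wherever nothing else is named, with each barrier counted from the minimum at the reactant end of the path. On bonding: the charges are IAO charges and the bond orders are of Wiberg's kind, in the IAO basis.

I go to the middle of the stretch and look at H5 between its two carbons. The calculation shows that at 49% of the stretch of the path in which the bonds change the electronic energy at B3LYP-D3(BJ)/def2-SVP in the gas phase is 74.4 kcal/mol above the minimum at the reactant end of the path, with C3-H5 at 1.28 Å (bond order 0.47), C5-H5 at 1.37 Å (0.42).

Where is the top? The calculation puts a 75.3 kcal/mol barrier in electronic energy above the minimum at the reactant end of the path at B3LYP-D3(BJ)/def2-SVP in the gas phase on this path. On the same geometries it gives a 71.9 kcal/mol barrier in electronic energy above the minimum at the reactant end of the path at ωB97M-V/def2-TZVP//B3LYP-D3(BJ)/def2-SVP in the gas phase. On the height: the blind forecast of 68.0 kcal/mol for the barrier in electronic energy above the minimum at the reactant end of the path at B3LYP-D3(BJ)/def2-SVP in the gas phase came out 7.3 kcal/mol too low.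

Where on the stretch does the top lie? The calculation finds that the transition state lies at 59% of the stretch of the path in which the bonds change. On the position: the blind forecast that the transition state would be late holds: judged by how far the bond changes have come, the transition state is late.

Next I look beyond the top. What do the two bonds to H5 look like there? The calculation shows that at 74% of the stretch of the path in which the bonds change the electronic energy at B3LYP-D3(BJ)/def2-SVP in the gas phase is 74.0 kcal/mol above the minimum at the reactant end of the path, with C3-H5 at 1.16 Å (bond order 0.74), C5-H5 at 1.65 Å (0.16).

Which bond to H5 moves ahead of the other? I let the calculation speak on each. It finds that C5-H5 is half changed at 44% of the stretch of the path in which the bonds change, and that C3-H5 is half changed at 48% of that stretch. At the top itself, C5-H5 and C3-H5 are about equally far along at the transition state. On the sequence: the blind forecast that C5-H5 would change before C3-H5 along the path stays open: the calculation does not settle it.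

One question remains: how is the path divided? On that: the forecast that the path would run in one stage holds: along the path the bonds change in one stage.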